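What does the barrier of this step come to in two kinds of calculation, and what do I allow for on a next step of its class?

Let's begin with the drawing: `CC(=O)[C:3]#[N+:2][O-:7].COB(OC)[C:9]#[CH:4]>>COB(OC)[c:9]1[c:3](C(C)=O)[n:2][o:7][cH:4]1`. In the nitrile oxide `CC(=O)[C:3]#[N+:2][O-:7]`, the acetyl group sits on C3. In the alkyne `[CH:4]#[C:9]B(OC)OC`, the dimethoxyboryl group sits on C9, and the other alkyne carbon, C4, bears a hydrogen.

As drawn, from left to right, this step is a 1,3-dipolar cycloaddition of a nitrile oxide to an alkyne.

Now look at the atoms one at a time. In the dipole, C3 is triply bonded to N2, which carries the positive formal charge, and N2 is bonded to O7, which carries the negative one. Two bonds form: C3-C9 joins the carbon with the acetyl group to the carbon with the boron, and O7-C4 joins the oxygen to the carbon with the hydrogen. C3-N2 and C9-C4, each triple in the reactants, drop to double bonds. New in `COB(OC)c1conc1C(C)=O` is a five-membered ring closed by those two new bonds, and it carries no formal charges.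

Counted from the complex of the two partners: electronic energies, gas phase, geometries from B3LYP-D3(BJ)/def2-SVP throughout. This step's barrier is 17.6 kcal/mol at M06-2X/def2-TZVP and 15.4 kcal/mol at ωB97M-V/def2-TZVP: it moves by -2.2 kcal/mol. In its class 37 steps are computed alike, median move -2.2 kcal/mol; eight of ten moves range from -3.4 kcal/mol to -1.4 kcal/mol: this step lies inside that span. On a next step computed alike the M06-2X/def2-TZVP barrier and the class's median together estimate the barrier that ωB97M-V/def2-TZVP would give, allowance 1.2 kcal/mol: among the steps counted the allowance covered eight of ten or more. With no median added, this step's two barriers, 17.6 kcal/mol and 15.4 kcal/mol, are 2.2 kcal/mol apart; after the median is added the sum, 15.4 kcal/mol, stands 0.0 kcal/mol away, within the allowance. This step belongs to the 37 steps counted.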